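`COC(=O)c1ccc(/[N:4]=[C:6](\C)[O:7][C:5](C)=O)cc1`

N4-C5 has to be made and O7-C5 has to be broken in the reaction `COC(=O)c1ccc(/[N:4]=[C:6](\C)[O:7][C:5](C)=O)cc1>>COC(=O)c1ccc([N:4]([C:6](C)=[O:7])[C:5](C)=O)cc1`. The step drawn here, read from left to right, is a Mumm rearrangement. The reactant is a methyl benzoate with the nitrogen N4 on the ring, para to the ester group. N4 is bonded to that ring carbon by a single bond and to C6 by a double bond. C6 carries a methyl group and a single bond to O7. O7 is also singly bonded to C5, the carbonyl carbon of an acetyl group, and it is therefore the one atom that links C5 and C6. In this molecule C5 has no bond to N4: O7 and C6 stand between them along the chain. The product is an imide with the same methyl benzoate core. Here N4 has three single bonds, to the ring carbon, to C5 and to C6, and no bond joins O7 to C5. C5 passes from O7 to N4 and keeps its methyl group and its carbonyl oxygen. C6-O7 rises to a double bond, which makes O7 the carbonyl oxygen of a second acetyl group on N4, and C6-N4 drops to a single bond. The two sides are neutral, uncharged molecules of the same formula, with one molecule on each side of the arrow. The geometries come from B3LYP-D3(BJ)/def2-SVP and stay the same at both levels; the energies are electronic, in the gas phase; a reaction energy is the difference between the reactant and the product, each at its lowest located minimum. The reaction energy of this step is -13.2 kcal/mol at B3LYP-D3(BJ)/def2-SVP, -11.0 kcal/mol at ωB97M-V/def2-TZVP; the shift is +2.2 kcal/mol. Within the class, over 147 counted steps, shifts run from +1.5 kcal/mol to +3.1 kcal/mol in eight cases of ten, with a median of +2.3 kcal/mol; this step is among those counted and lies inside that span. On a further step of the class, add 2.3 kcal/mol to the value at B3LYP-D3(BJ)/def2-SVP, and the result estimates that step's reaction energy at ωB97M-V/def2-TZVP, allowing 0.8 kcal/mol (how far that span reaches from its median); the margin is on the shift between the two levels alone, not on how accurate either level is. Applied to this step, the rule turns -13.2 kcal/mol into -10.9 kcal/mol (plus 2.3 kcal/mol); the calculation at ωB97M-V/def2-TZVP has -11.0 kcal/mol, 0.1 kcal/mol away, inside the margin.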